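`C/[N:4]=[N+:2](\C)[N-:5]C(=O)C(F)(F)F.COC(=O)O[CH:6]=[CH2:7]>>COC(=O)O[C@H:6]1[N:4](C)[N:2](C)[N:5](C(=O)C(F)(F)F)[CH2:7]1`

`CC(=O)[N-:5]/[N+:2](C)=[N:4]/C.COC(=O)O[CH:6]=[CH2:7]>>COC(=O)O[C@@H:6]1[N:4](C)[N:2](C)[N:5](C(C)=O)[CH2:7]1`

One class holds both reactions shown: taken from left to right as drawn, either one is a 1,3-dipolar cycloaddition of an azimine to an alkene.

The trifluoroacetyl member and the acetyl member share one alkene, with a methoxycarbonyloxy group on C6 and a methylene end at C7, and one chain of three nitrogens, with a methyl group on N4 and another on the middle nitrogen N2. On the left of each arrow stand two separate molecules: the azimine, drawn with a double bond N4-N2, a plus charge on N2 and a minus charge on N5, and the alkene, with its double bond C6-C7. On the right stands one molecule, a ring of five atoms running N4, N2, N5, C7, C6, drawn with no formal charges. The right-hand side has two bonds that the left-hand side lacks: N4-C6 forms and N5-C7 forms. N4-N2 drops to a single bond, and C6-C7 drops to a single bond. The one group changed is the acyl group on N5: trifluoroacetyl in the trifluoroacetyl member, acetyl in the acetyl member. Its carbonyl carbon is bonded directly to N5 on both sides of the arrow, which puts the group on an atom whose bonds change: the nitrogen with the minus charge on the left, the ring nitrogen bonded to C7 on the right. The two groups differ at the carbon next to the carbonyl, which is two bonds from N5 and carries three fluorines in one member and three hydrogens in the other.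

A reaction energy is, for both members, the difference between the separate, relaxed molecules of the two sides, left-hand side subtracted from right-hand side; reaction energies are ranked with their signs, the more negative being the lower, and not ranked at 1.0 kcal/mol or less apart; the same structures, optimised at B3LYP-D3(BJ)/def2-SVP, are used for both kinds of energy, and the harmonic frequencies come from that level; only the kind of energy changes; level and medium stay B3LYP-D3(BJ)/def2-SVP and the gas phase; the conditions behind a free energy are an ideal gas at 1 atm for each molecule, and 298.15 K; a product that is one molecule has less free motion than the two reactants had, and only the free energy counts that loss of entropy. In electronic energy, -52.9 kcal/mol is computed as the reaction energy of the trifluoroacetyl member, -54.1 kcal/mol as that of the acetyl member; the acetyl member's reaction energy is the lower of the two, by 1.2 kcal/mol. The trifluoroacetyl member has a reaction energy of -33.2 kcal/mol in free energy, the acetyl member one of -34.9 kcal/mol; the acetyl member's reaction energy is the lower of the two, by 1.7 kcal/mol. Run the acetyl member's reaction forwards and the trifluoroacetyl member's backwards, on paper: the energy of that exchange is the acetyl member's reaction energy less the trifluoroacetyl member's. From electronic energy to free energy, +19.7 kcal/mol is the shift of the trifluoroacetyl member's reaction energy and +19.2 kcal/mol that of the acetyl member's; the difference reads -1.2 kcal/mol in electronic energy and -1.7 kcal/mol in free energy and so changes by 0.5 kcal/mol. The count for this class covers 289 pairs built from 214 reactions: one reaction energy shifts by 19.2 kcal/mol and a pair's difference by 0.6 kcal/mol (median sizes); in eight pairs out of ten the difference changes by 1.0 kcal/mol at most; ranking is possible in electronic energy for 224 pairs: in free energy the ranking comes out the same in 208, opposite in none, too close to call in 16; this pair was itself counted. On a further pair from this class, the difference in electronic energy serves as the estimate in free energy, to within 1.0 kcal/mol eight times out of ten; the ranking is kept in 208 of 224 ranked pairs; the 0.6 kcal/mol of a difference compares with 19.2 kcal/mol for a reaction energy on its own: at least double; the counts compare one setting with the other and give no verdict on the harmonic treatment. For this pair the rule is off by 0.5 kcal/mol, a miss within the 1.0 kcal/mol that covers eight pairs in ten; in electronic energy as in free energy, the lower reaction energy belongs to the acetyl member.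

How often such an estimate holds was counted on some computed cases of the class; for further cases it may hold less often.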